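Read from its reacting atoms, the reactant `C[CH2:7][CH:5](N)[NH:8][CH:4](N)N` is an open chain in which N8 links two carbons: C4 carries two amino groups and H4, and C5 carries one amino group, one hydrogen and an ethyl group whose methylene carbon is C7. The step as drawn is `C[CH2:7][CH:5](N)[NH:8][CH:4](N)N>>N[C-:4](N)/[NH+:8]=[CH:5]/N.C[CH3:7]`. The steps classed with this one are steps that start from one molecule, taken from two public data sets and computed anew; they share one pattern of bonds with it: a carbon-hydrogen bond forms, a carbon-carbon bond breaks, a carbon-hydrogen bond breaks and a carbon-nitrogen single bond becomes a double bond. In the steps of one class the same bonds change and the same ones share an atom; the members have at most 9 non-hydrogen atoms. In the reactant, C7 stands three bonds from C4, along the path through N8 and C5. Two bonds break in the step, C4-H4 and C5-C7, and one bond forms, C7-H4. The break at C5-C7 parts the ethyl group from C5, and the new C7-H4 bond gives that carbon the hydrogen that C4 bore in the reactant. The step yields two molecules. One product is ethane, `C[CH3:7]`, in which C7 bears the former H4 beside its methyl neighbour and its two hydrogens. The other product is `N[C-:4](N)/[NH+:8]=[CH:5]/N`: N8 bears a positive formal charge, one hydrogen and a double bond to C5, C5 bears its amino group and one hydrogen, and C4 bears a negative formal charge beside its two amino groups. Both barriers count from the minimum at the reactant end of the path, at B3LYP-D3(BJ)/def2-SVP in the gas phase, with geometries and harmonic frequencies of that level; in this class one molecule passes through the saddle point. A barrier with zero-point energy is the electronic barrier plus the change in the energy that vibrations retain at absolute zero. The electronic barrier of this step, 72.4 kcal/mol, becomes 66.1 kcal/mol with zero-point energy: the correction amounts to -6.3 kcal/mol. 38 steps of the class are counted: their median correction is -5.7 kcal/mol, and four of five run from -6.3 kcal/mol to -3.9 kcal/mol; this step's correction lies at the lower end of that range. With 5.7 kcal/mol taken off, the electronic barrier met the barrier with zero-point energy within 1.8 kcal/mol in at least four of five counted steps; the same serves for a further step of the class. Checked on this step itself: 66.7 kcal/mol from the rule, 66.1 kcal/mol from the calculation, a distance of 0.6 kcal/mol, inside the margin.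

How often such an estimate holds was counted on some computed cases of the class; for further cases it may hold less often.

This step's electronic barrier is better taken from ωB97M-V/def2-TZVP, which on the same geometries gives 81.6 kcal/mol.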